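Start with what is drawn. The reactant is `[H]/[O+]=[C-:7]/[N:5](N)[C:9](=C)O`. N5 carries three things: an amino group, the carbon C7, and the carbon C9. C7 is drawn with a negative formal charge and a double bond to a protonated oxygen that carries the positive charge; apart from that oxygen its only neighbour is N5. C9 is the inner carbon of a terminal alkene and also bears a hydroxyl group.

The product is `C=[C:9](O)/[C:7](O)=[N:5]/N`. Here C9 still has its methylene end and its hydroxyl group, but it is now attached to C7. C7 has become an ordinary carbon with a hydroxyl group and a double bond to N5, and N5 keeps its amino group. Reading one drawing against the other, C7-C9 forms and C9-N5 breaks. In plain terms, the hydroxyvinyl group moves from the nitrogen to the neighbouring carbon. The atoms C7, N5 and C9 make a ring of three atoms at the transition state.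

That leaves several things open. How high is the climb for this shift? Where on the path does the top lie? How do the two changing bonds stand at the start and at the end of the stretch in which they change?

Two conventions are needed for what comes next: what follows is electronic energy at B3LYP-D3(BJ)/def2-SVP in the gas phase wherever nothing else is named, with each barrier counted from the minimum at the reactant end of the path, and the bond orders are of Wiberg's kind, in the IAO basis.

Look at the start of the stretch, and in particular at the distance from C9 to the carbon it is going to and to the nitrogen that holds it. In the calculation, at 1% of the stretch of the path in which the bonds change the electronic energy at B3LYP-D3(BJ)/def2-SVP in the gas phase is 20.9 kcal/mol above the minimum at the reactant end of the path, with C7-C9 at 2.22 Å (bond order 0.04), C9-N5 at 1.46 Å (0.92).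

The next thing to look for is the top of the path. On its location, the transition state comes at 50% of the stretch of the path in which the bonds change. For the two bonds themselves, the computed path says that C7-C9 is half changed at 49% of that stretch, and that C9-N5 is half changed at 55% of that stretch. As for the overall form of the route, the path has a single stage.

Now the height. The migration of the hydroxyvinyl group has a 41.2 kcal/mol barrier in electronic energy above the minimum at the reactant end of the path at B3LYP-D3(BJ)/def2-SVP in the gas phase. A single-point energy on the same geometries comes out as a 40.9 kcal/mol barrier in electronic energy above the minimum at the reactant end of the path at ωB97M-V/def2-TZVP//B3LYP-D3(BJ)/def2-SVP in the gas phase.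

What remains is the product end of the stretch, where the same two distances around C9 are worth checking again, along with the energy still held by the molecule. The computed path shows that at 99% of the stretch of the path in which the bonds change the electronic energy at B3LYP-D3(BJ)/def2-SVP in the gas phase is 7.1 kcal/mol above the minimum at the reactant end of the path, with C7-C9 at 1.51 Å (bond order 0.96), C9-N5 at 2.18 Å (0.04).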